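A: On seeing `c1c(C#N)[cH:8][cH:3][c:2]2OC(C)(C)C=C(/C(NC#N)=N\C)c21.[CH3:5]>>C1(C=C2[C:2]([C@H:3]([CH3:5])[CH:8]=1)OC(C)(C=C2/C(NC#N)=N\C)C)C#N`, the forecaster reasoned that the ring would give up its aromatic stabilization.

B: What kind of step is this?

A: The change drawn is an attack of a small carbon radical at a carbon of a six-membered aromatic ring.

B: What did it conclude from that loss?

A: It expected the step to release energy, with much of the gain from the new bond offset by the lost stabilization. The forming bond should then be long at the transition state.

B: Where would the unpaired electron go?

A: The forecaster reasoned that it would spread over C2, C8 and the ring-fusion carbon next to C2, which it mistakenly placed para to C3; that carbon is meta, and the electron spreads to the para CH instead. It thought the oxygen on C2 would give modest stabilization. From its mistake about the para position, it expected the fusion carbon to extend the delocalization into the ring alkene, and so to lower the barrier somewhat below that of plain benzene.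

B: And the cyano group?

A: The forecaster assumed that it would act mainly through a polar effect. That should make the ring slightly more receptive to the methyl radical.

B: How would it get from there to a free energy?

A: It expected an electronic barrier slightly below that of an unsubstituted arene, and it reasoned that joining two species into one would add an entropy cost on top.

B: And the forming bond?

A: It expected a length typical of methyl additions to arenes, and it thought the slightly enhanced reactivity would make that length marginally longer.

B: On what footing do the numbers stand?

A: The measure is gas-phase free energy (low modes after Grimme, at 298 K and 1 atm), from the isolated molecules. Both energies and geometries stem from OrbMol v2, which is a neural network potential.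

B: How high is the step?

A: The calculation shows an 18.7 kcal/mol barrier. The blind guess of 15.0 kcal/mol for the barrier lies 3.7 kcal/mol under the calculated value. The barrier rests on a single starting conformer.

B: And the energy of the two sides?

A: The step comes out with a reaction energy of -4.1 kcal/mol, between the isolated, relaxed molecules of both sides.

B: What changes at C3 in the drawing?

A: In the reactant C3 is a ring carbon with one hydrogen, bonded to C2 and C8. In the product it is bonded to C2, C8, C5 and that hydrogen, and C3-C5 is the new bond. As drawn, C2-C3 and C3-C8 each drop to a single bond.

B: What are the ring distances?

A: For the bond to the oxygen-bearing carbon, the optimised structures have C2-C3 measuring 1.39 Å at the reactant end of the path, a C2-C3 distance of 1.41 Å at the saddle point and a C2-C3 distance of 1.49 Å at the end of the path.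

B: And on the other side of C3?

A: There the structures show a C3-C8 separation of 1.38 Å at the start of the path, a C3-C8 distance of 1.41 Å in the transition state and a C3-C8 distance of 1.50 Å at the end of the path.

B: Now the new bond.

A: The product has C3-C5 of length 1.55 Å in the path's last minimum, and the saddle point has C3-C5 of length 2.19 Å at the saddle point. The guess of 2.30 Å for C3-C5 is 0.11 Å longer than the calculated value. The potential approximates ωB97M-V/def2-TZVPD. A fit to DFT on related steps raised the energy of the separated reactants by four tenths of a kcal/mol.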